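For the step `C[C:6](O)=[O:9].C/[N:7]=[CH:4]/C>>C[N:7]1[C:6](C)(O)[O:9][CH:4]1C`, how high is the barrier, how much does it depend on the kind of calculation, and what is to be allowed for on a next step of its class? N7-C6 and C4-O9 have to be made, and C6-O9 and C4-N7 each drop to a single bond. Sorted by what happens to the bonds, this step stands with steps that start from two molecules, from a public data set, recomputed alike, in which likewise a carbon-nitrogen bond forms, a carbon-oxygen bond forms, a carbon-nitrogen double bond becomes a single bond and a carbon-oxygen double bond becomes a single bond. The class takes in which changing bonds share an atom and leaves out all else in a structure; in size the members go up to 9 non-hydrogen atoms. One molecule is acetic acid: its carbon C6 bears a methyl group and a hydroxyl group and is doubly bonded to O9. The other is an imine: N7 bears a methyl group and is doubly bonded to C4, which bears a methyl group and one hydrogen. Neither molecule holds a ring, and neither carries a formal charge. At the saddle point the reacting atoms form a ring of four atoms. The product is new in its four-membered ring, in which N7 and O9 each link C6 to C4. C6 now bears three heteroatoms, N7, O9 and the hydroxyl oxygen, besides its methyl group; C4 bears N7, O9, a methyl group and one hydrogen; N7 has three carbon neighbours, and O9 has two. Electronic energies in the gas phase, barriers from the separated molecules; both levels on geometries from B3LYP-D3(BJ)/def2-SVP. 53.1 kcal/mol at B3LYP-D3(BJ)/def2-SVP, 53.9 kcal/mol at ωB97M-V/def2-TZVP: this step's barrier moves by +0.8 kcal/mol between the two. Of its class 88 steps are computed alike: for them that move has a median of +1.0 kcal/mol, and eight of ten lie between -0.4 kcal/mol and +2.4 kcal/mol: this step lies inside that span. Here the allowance outweighs the class's median move, +1.0 kcal/mol; for a next step of this class computed alike, add the class's median to its barrier at B3LYP-D3(BJ)/def2-SVP and allow 1.4 kcal/mol either way for the barrier at ωB97M-V/def2-TZVP: it held in eight of ten or more of these steps. Left as it stands, this step's 53.1 kcal/mol at B3LYP-D3(BJ)/def2-SVP lies 0.8 kcal/mol from its barrier at ωB97M-V/def2-TZVP; with the median added the sum reads 54.1 kcal/mol and misses by 0.2 kcal/mol: within the allowance. The 88 steps counted include this step.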